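The bonds to be made and broken in `C[c:9]1nc[cH:3][n:5][n:6]1.C1CC1[C:7]#[CH:4]>>C[c:9]1nc[cH:3][c:7](C2CC2)[cH:4]1.[N:5]#[N:6]` are these: C9-C4 and C3-C7 form, and C9-N6 and N5-C3 break. The ring on the left of the arrow has six members. It carries the methyl group on C9, and its atoms N5 and N6 are bonded to each other. The alkyne carries the cyclopropyl group on C7 and a hydrogen on C4. The ring on the right of the arrow also has six members. In it, C4 stands where N6 stood and C7 stands where N5 stood, and the atoms N5 and N6 leave as dinitrogen. The saddle point and the minima on both sides were optimised at B3LYP-D3(BJ)/def2-SVP in the gas phase, and every other level in this account is a single point on those geometries. As drawn, from left to right, this step is a Diels-Alder reaction of a triazine or pyridazine with an alkyne in which dinitrogen leaves in the same kinetic step. From the saddle point the path followed at this level leads down to the aromatic ring and dinitrogen and passes the bicyclic adduct's geometry without stopping at a minimum.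

Two matters remain open. How high does this saddle point stand above the complex of the two partners? And what does each level give for that barrier and for the reaction energy? Unless something else is named, barriers are counted from the complex of the two partners and given in electronic energy, in the gas phase, at B3LYP-D3(BJ)/def2-SVP. The level of the geometry itself gives a barrier that comes to 27.0 kcal/mol above the complex of the two partners, in electronic energy at B3LYP-D3(BJ)/def2-SVP in the gas phase. Beside that barrier stands a reaction energy that comes to -93.8 kcal/mol between the minima at the two ends of the path, in electronic energy at B3LYP-D3(BJ)/def2-SVP in the gas phase.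

The next single point takes the dispersion term away from that level. It yields a barrier that comes to 30.0 kcal/mol above the complex of the two partners, in electronic energy at B3LYP/def2-SVP//B3LYP-D3(BJ)/def2-SVP in the gas phase. Its counterpart for the whole path is a reaction energy that comes to -92.8 kcal/mol between the minima at the two ends of the path, in electronic energy at B3LYP/def2-SVP//B3LYP-D3(BJ)/def2-SVP in the gas phase. At B3LYP-D3(BJ)/def2-SVP, in electronic energy, the D3(BJ) dispersion term lowers the barrier, counted from the complex of the two partners, by 3.0 kcal/mol.

What does PBE0-D3(BJ)/def2-SVP make of the same saddle point? On those geometries the calculation comes out with a barrier that comes to 23.3 kcal/mol above the complex of the two partners, in electronic energy at PBE0-D3(BJ)/def2-SVP//B3LYP-D3(BJ)/def2-SVP in the gas phase. From B3LYP-D3(BJ)/def2-SVP to PBE0-D3(BJ)/def2-SVP//B3LYP-D3(BJ)/def2-SVP the barrier, counted from the complex of the two partners, falls by 3.7 kcal/mol; both barriers are in electronic energy in the gas phase. Across the whole path there stands a reaction energy that comes to -95.6 kcal/mol between the minima at the two ends of the path, in electronic energy at PBE0-D3(BJ)/def2-SVP//B3LYP-D3(BJ)/def2-SVP in the gas phase.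

Next comes M06-2X/6-311+G(d,p), on the same geometries. The calculation finds a barrier that comes to 27.7 kcal/mol above the complex of the two partners, in electronic energy at M06-2X/6-311+G(d,p)//B3LYP-D3(BJ)/def2-SVP in the gas phase. From B3LYP-D3(BJ)/def2-SVP to M06-2X/6-311+G(d,p)//B3LYP-D3(BJ)/def2-SVP the barrier, counted from the complex of the two partners, moves by 0.7 kcal/mol: the two values count as about the same; both barriers are in electronic energy in the gas phase. For the two ends of the reaction, this single point has a reaction energy that comes to -95.8 kcal/mol between the minima at the two ends of the path, in electronic energy at M06-2X/6-311+G(d,p)//B3LYP-D3(BJ)/def2-SVP in the gas phase.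

Two further single points use one functional with two basis sets, ωB97X-D/def2-SVP and ωB97X-D/def2-TZVP. Taking them in that order, the former carries a barrier that comes to 29.8 kcal/mol above the complex of the two partners, in electronic energy at ωB97X-D/def2-SVP//B3LYP-D3(BJ)/def2-SVP in the gas phase. From B3LYP-D3(BJ)/def2-SVP to ωB97X-D/def2-SVP//B3LYP-D3(BJ)/def2-SVP the barrier, counted from the complex of the two partners, rises by 2.8 kcal/mol; both barriers are in electronic energy in the gas phase. Its reaction energy is a reaction energy that comes to -95.8 kcal/mol between the minima at the two ends of the path, in electronic energy at ωB97X-D/def2-SVP//B3LYP-D3(BJ)/def2-SVP in the gas phase. The latter carries a barrier that comes to 31.0 kcal/mol above the complex of the two partners, in electronic energy at ωB97X-D/def2-TZVP//B3LYP-D3(BJ)/def2-SVP in the gas phase. From B3LYP-D3(BJ)/def2-SVP to ωB97X-D/def2-TZVP//B3LYP-D3(BJ)/def2-SVP the barrier, counted from the complex of the two partners, rises by 4.0 kcal/mol; both barriers are in electronic energy in the gas phase. The same single point closes the series with a reaction energy that comes to -96.0 kcal/mol between the minima at the two ends of the path, in electronic energy at ωB97X-D/def2-TZVP//B3LYP-D3(BJ)/def2-SVP in the gas phase.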